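`CC(C)(C)[N:2]=[N+:4]=[N-:6].FC(F)C[C:5]#[CH:8]`

Let us begin with the ring of five atoms that we draw on the board: N2, N4 and N6 from the azide, C5 and C8 from the alkyne. Here is the step as drawn, with those labels on the atoms: `CC(C)(C)[N:2]=[N+:4]=[N-:6].FC(F)C[C:5]#[CH:8]>>CC(C)(C)[n:2]1[n:4][n:6][c:5](CC(F)F)[cH:8]1`.

The step drawn here, read from left to right, is a 1,3-dipolar cycloaddition of an azide to an alkyne.

We read the two partners in turn. In the azide, N2 carries the tert-butyl group, N4 is the middle nitrogen with its formal plus charge, and N6 is the terminal nitrogen with its formal minus charge. In the alkyne, C8 is the terminal carbon and carries the hydrogen, while C5 carries the difluoroethyl group through its methylene end. On the right of the arrow the five atoms stand in one ring, and each substituent stays on its atom: the tert-butyl group on N2, the difluoroethyl group on C5, the hydrogen on C8. Two bonds form, N2-C8 and N6-C5, and these two close the ring. The pairs N2-N4, N4-N6 and C8-C5 are joined on both sides of the arrow. The ring therefore runs N2, N4, N6, C5, C8 and back to N2.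

We need two conventions on the board now. For the energies, barriers are counted from the complex of the two partners; unless something else is named they are given in electronic energy, in the gas phase, at B3LYP-D3(BJ)/def2-SVP. For the bonds, bond orders are Wiberg bond orders in the IAO basis.

Now we walk the path from the reactant end towards the product end. Along the path the bonds change in one stage.

How high is the saddle point on this path? The calculation finds a barrier of 19.2 kcal/mol above the complex of the two partners, in electronic energy at B3LYP-D3(BJ)/def2-SVP in the gas phase. Beside it we write a barrier of 23.3 kcal/mol above the complex of the two partners, in electronic energy at ωB97M-V/def2-TZVP//B3LYP-D3(BJ)/def2-SVP in the gas phase.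

Where does the transition state lie along the way? 30% of the stretch of the path in which the bonds change lies before the transition state.

At that place we look at the pairs N2 with C8 and N6 with C5. 30% into the stretch of the path in which the bonds change, the electronic energy at B3LYP-D3(BJ)/def2-SVP in the gas phase stands at 19.2 kcal/mol above the complex of the two partners; N2-C8 is 2.18 Å long (bond order 0.29), N6-C5 is 2.19 Å long (0.30).

How far have the bond changes come at this transition state? Judged by how far the bond changes have come at the transition state, 22% on average (under 40% early, over 60% late), the transition state is early; the per cent of the stretch says where it lies on the way, which is another measure.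

We go on along the path and keep our eyes on N2-C8 and N6-C5. 75% into the stretch of the path in which the bonds change, the electronic energy at B3LYP-D3(BJ)/def2-SVP in the gas phase stands at 20.8 kcal/mol below the complex of the two partners; N2-C8 is 1.72 Å long (bond order 0.92), N6-C5 is 1.61 Å long (1.00).

At 75% of that stretch the path is not yet at its end: the energy there lies 49.6 kcal/mol above the minimum at the product end of the path. The computed path has a reaction energy of -70.4 kcal/mol between the minima at the two ends of the path, in electronic energy at B3LYP-D3(BJ)/def2-SVP in the gas phase.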